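Consider the drawn reaction `O=C/[CH:8]=[CH:5]/[CH2:7][N:2]=[N+:9]=[N-:1]>>O=C[C@H:8]([N:1]=[N+:9]=[N-:2])[CH:5]=[CH2:7]`. On the left, C8 carries the carbonyl group and is joined by a double bond to C5. C5 is bonded to the methylene carbon C7, which bears the azide through N2. N2 reaches the terminal nitrogen N1 through the central nitrogen N9. On the right, C8 carries both the carbonyl group and N1, and C5 and C7 make up a terminal double bond. The azide is now attached through N1, and N2 is its terminal nitrogen. N1-C8 forms. N2-C7 breaks. C7-C5 rises to a double bond, and C5-C8 drops to a single bond.

The step drawn here, read from left to right, is a [3,3]-sigmatropic shift of an allylic azide (Winstein rearrangement).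

How high is the climb to the saddle point between these two structures? Which of several correct numbers does the word barrier name, and what happens to that number when the kind of energy or the starting point of the count is exchanged?

Unless something else is named, an energy here is an electronic energy at ωB97M-V/def2-TZVP on geometries from B3LYP-D3(BJ)/def2-SVP in the gas phase, and a barrier is counted from the reactant at its lowest located minimum. On this footing, the step has a 30.6 kcal/mol barrier in electronic energy above the reactant at its lowest located minimum at ωB97M-V/def2-TZVP//B3LYP-D3(BJ)/def2-SVP in the gas phase. The first correction brings in zero-point motion, and the step shows a 29.6 kcal/mol barrier in electronic energy with zero-point energy above the reactant at its lowest located minimum at ωB97M-V/def2-TZVP//B3LYP-D3(BJ)/def2-SVP in the gas phase. Next in the series stands a 29.2 kcal/mol barrier in enthalpy above the reactant at its lowest located minimum at ωB97M-V/def2-TZVP//B3LYP-D3(BJ)/def2-SVP in the gas phase. Going from electronic energy to enthalpy at B3LYP-D3(BJ)/def2-SVP in the gas phase lowers the barrier, counted from the reactant at its lowest located minimum, by 1.4 kcal/mol.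

The activation quantity that enters the rate of a step is the difference in thermodynamic potential between the saddle point and the starting structure at constant temperature and pressure, with thermal motion counted in. The harmonic treatment gives a 30.9 kcal/mol barrier in free energy (harmonic, 1 atm) above the reactant at its lowest located minimum at ωB97M-V/def2-TZVP//B3LYP-D3(BJ)/def2-SVP in the gas phase. Going from electronic energy to free energy (harmonic, 1 atm) at B3LYP-D3(BJ)/def2-SVP in the gas phase moves the barrier, counted from the reactant at its lowest located minimum, by 0.3 kcal/mol, which counts as about the same. The treatment of the low modes comes next, with a 30.4 kcal/mol barrier in free energy (low modes after Grimme, 1 atm) above the reactant at its lowest located minimum at ωB97M-V/def2-TZVP//B3LYP-D3(BJ)/def2-SVP in the gas phase. A change of standard state completes the series, with a 30.9 kcal/mol barrier in free energy (harmonic, 1 M) above the reactant at its lowest located minimum at ωB97M-V/def2-TZVP//B3LYP-D3(BJ)/def2-SVP in the gas phase and a 30.4 kcal/mol barrier in free energy (low modes after Grimme, 1 M) above the reactant at its lowest located minimum at ωB97M-V/def2-TZVP//B3LYP-D3(BJ)/def2-SVP in the gas phase.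

From where is the count taken? One molecule rearranges here, so no complex of two partners enters the question. Another starting point belongs to the path itself, and from it the step has a 28.9 kcal/mol barrier in electronic energy above the minimum at the reactant end of the path at ωB97M-V/def2-TZVP//B3LYP-D3(BJ)/def2-SVP in the gas phase.

Where does the step lead? The path ends with a reaction energy of 4.9 kcal/mol in electronic energy between the minima at the two ends of the path at B3LYP-D3(BJ)/def2-SVP in the gas phase. The step also shows a reaction energy of 3.0 kcal/mol in electronic energy between the minima at the two ends of the path at ωB97M-V/def2-TZVP//B3LYP-D3(BJ)/def2-SVP in the gas phase.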